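`N#C[C:7]1(C#N)[CH2:6][N:3]1c1ccc(C(F)(F)F)cc1`

I start with the ring as drawn. It is a three-membered ring of N3, C6 and C7. C6 is a methylene end. C7 carries two cyano groups. N3 carries an aryl group, and that aryl group is the one thing that varies. In one member it is 4-(trifluoromethyl)phenyl: `N#CC1(C#N)CN1c1ccc(C(F)(F)F)cc1`. In the other it is 3-methoxyphenyl: `COc1cccc(N2CC2(C#N)C#N)c1`.

Now the step. For the 4-(trifluoromethyl)phenyl member I write `N#C[C:7]1(C#N)[CH2:6][N:3]1c1ccc(C(F)(F)F)cc1>>N#C[C-:7](C#N)[N+:3](c1ccc(C(F)(F)F)cc1)=[CH2:6]`, and for the 3-methoxyphenyl member `COc1cccc([N:3]2[CH2:6][C:7]2(C#N)C#N)c1>>COc1cccc([N+:3](=[CH2:6])[C-:7](C#N)C#N)c1`. C7-C6 breaks. N3-C6 rises to a double bond. The ring opens, and the drawn product has a formal plus charge on N3 and a formal minus charge on C7.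

I place the varied group next. It sits directly on N3, one end of the bond that rises to a double bond. N3 is also bonded to both ends of C7-C6, the bond that breaks. I have three questions. What does the change of aryl group do to the barrier? What happens at the transition state of each member? Where does each step end?

I take the energies now. Unless something else is named, an energy here is an electronic energy at ωB97M-V/def2-TZVP on geometries from B3LYP-D3(BJ)/def2-SVP in the gas phase, and a barrier is counted from the reactant at its lowest located minimum. Then I swap the aryl group: going from the 4-(trifluoromethyl)phenyl member to the 3-methoxyphenyl member lowers the barrier in electronic energy above the reactant at its lowest located minimum at ωB97M-V/def2-TZVP//B3LYP-D3(BJ)/def2-SVP in the gas phase by 1.3 kcal/mol, from 33.2 kcal/mol to 31.9 kcal/mol.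

I go to the transition state of each member. For that I need a yardstick: by bond order is meant the Wiberg bond order in the IAO basis, by charge the IAO charge, at B3LYP-D3(BJ)/def2-SVP. I take up C7-C6, the bond that breaks. How far has it come in each member, and what charge do C7 and C6 carry? The two members are about the same in the share of its change in bond order that C7-C6 has made, the charge on C7 and the charge on C6, all at the transition state. Where on the path does each saddle point stand? The transition state is central in both members.

Then the end of the step. Each member arrives at the open form. How do the two reaction energies compare? The reaction energy in electronic energy between the separate, relaxed molecules of the two sides at ωB97M-V/def2-TZVP//B3LYP-D3(BJ)/def2-SVP in the gas phase for the 3-methoxyphenyl member, 6.3 kcal/mol, is lower than that for the 4-(trifluoromethyl)phenyl member, 8.1 kcal/mol.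

One last question: what do the two barriers look like at the level of the geometry optimisation? The barrier in electronic energy above the reactant at its lowest located minimum at B3LYP-D3(BJ)/def2-SVP in the gas phase for the 4-(trifluoromethyl)phenyl member, 25.0 kcal/mol, and that for the 3-methoxyphenyl member, 24.0 kcal/mol, are about the same.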